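`CC(C)O[C:1](=[CH2:7])[CH2:3][N:5]=[N+:4]=[N-:6]`

Notes for later, on this azide step. Start with the drawing. C1 is the busy carbon: it carries the isopropoxy group through its oxygen, it is double-bonded to the methylene C7, and it is single-bonded to the methylene C3. C3 holds the azide group through N5. In the azide chain N5 is the inner nitrogen, N4 the central one with the formal plus charge, and N6 the outer one with the formal minus charge. So the reacting atoms run N6, N4, N5, C3, C1, C7, six atoms in a row. The isopropoxy group is the only substituent on the carbon part besides the azide, and it stands on C1, the middle carbon of the three.

The step as drawn is `CC(C)O[C:1](=[CH2:7])[CH2:3][N:5]=[N+:4]=[N-:6]>>CC(C)O[C:1]([CH2:7][N:6]=[N+:4]=[N-:5])=[CH2:3]`.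

Reading the two sides against each other: N6-C7 forms and N5-C3 breaks. C3-C1 rises to a double bond and C1-C7 drops to a single bond. On the right, C3 is the methylene end and C7 carries the azide through N6. C3 and C7 each hold two hydrogens on both sides of the arrow, and the isopropoxy group stays on C1. The formal charges trade places too: N5 carries the minus charge on the right, N6 is neutral, and N4 keeps its plus.

As drawn, from left to right, this step is a [3,3]-sigmatropic shift of an allylic azide (Winstein rearrangement). The molecules on the two sides of this step are the same, though atoms have changed places: the step is degenerate.

Conventions for these notes: the level is B3LYP-D3(BJ)/def2-SVP in the gas phase, the energies are given in electronic energy and a barrier is counted from the minimum at the reactant end of the path, unless something else is named. Also, bond orders are Wiberg bond orders in the IAO basis.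

Now along the path. The atoms to look at are N6 and C7, then N5 and C3. 2% into the stretch of the path in which the bonds change, the electronic energy at B3LYP-D3(BJ)/def2-SVP in the gas phase stands at 8.9 kcal/mol above the minimum at the reactant end of the path; N6-C7 is 2.68 Å long (bond order 0.04), N5-C3 is 1.53 Å long (0.89).

How high does the path go? The climb comes out as a 27.2 kcal/mol barrier at B3LYP-D3(BJ)/def2-SVP in the gas phase, in electronic energy, above the minimum at the reactant end of the path. Beside it stands a 29.7 kcal/mol barrier at ωB97M-V/def2-TZVP//B3LYP-D3(BJ)/def2-SVP in the gas phase, in electronic energy, above the minimum at the reactant end of the path.

Where does the transition state lie? 52% of the stretch of the path in which the bonds change lies before the transition state. Judged by how far the bond changes have come at the transition state, 52% on average (under 40% early, over 60% late), the transition state is central; the per cent of the stretch says where it lies on the way, which is another measure. The path runs in one stage.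

On the other side of the top, the atoms to look at are again N6, C7, N5 and C3. 75% into the stretch of the path in which the bonds change, the electronic energy at B3LYP-D3(BJ)/def2-SVP in the gas phase stands at 20.2 kcal/mol above the minimum at the reactant end of the path; N6-C7 is 1.64 Å long (bond order 0.79), N5-C3 is 2.30 Å long (0.17).

From the point at 75% of that stretch the energy has 16.4 kcal/mol yet to fall to the minimum at the product end of the path. The step comes out with a reaction energy of 3.8 kcal/mol at B3LYP-D3(BJ)/def2-SVP in the gas phase, in electronic energy, between the minima at the two ends of the path.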